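The forecaster could see the structures of the step, the two bonds that change, the level and the medium; it could see no number from the calculation. The step as drawn is `C[C@@H]1C(=NO)[C@@H](C)[C@H](c2ccco2)[N:3](CCC[CH2:9][Br:4])[C@H]1c1ccco1>>C[C@@H]1C(=NO)[C@@H](C)[C@H](c2ccco2)[N+:3]2(CCC[CH2:9]2)[C@H]1c1ccco1.[Br-:4]`. The drawing shows a cyclisation in which an amine drives out bromide from its own chain. The six-membered ring of the reactant carries two furyl groups, two methyl groups and an oxime. N3 bears a four-carbon chain, and the far end of that chain, C9, carries Br4. N3-C9 forms and C9-Br4 breaks. The product is a cation that holds a new five-membered ring, and bromide stands beside it as an anion.

The forecaster reasoned that a neutral amine and a neutral alkyl bromide would become a cation and an anion. It expected strong charge separation at the saddle point. It reasoned that this charge would find no support in the gas phase, and it expected a high barrier for that reason. Two features should lower the cost. The forecaster argued that the tether would remove much of the entropy penalty and that closing a five-membered ring would be favourable. It also thought that the departing bromide would stay within electrostatic reach of the developing ammonium centre. Against this, the forecaster reasoned that quaternisation would push the substituents around N3 together. It expected the furyl groups to reduce the nucleophilicity of N3 slightly. The forecaster weighed these effects and concluded with a single figure for the free energy barrier. It expected C9-Br4 to be well stretched at the saddle point. It reasoned that the gas phase would demand substantial bond formation before bromide could leave, and it expected N3-C9 to be fairly advanced.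

Both energies and geometries rest on OrbMol v2 (a neural network potential). Counting starts at the minimum on the reactant side, in gas-phase free energy (298 K and 1 atm, low modes treated after Grimme). The step carries a barrier of 29.0 kcal/mol. The blind guess of 25.0 kcal/mol for the barrier came out 4.0 kcal/mol too low. The same step has a reaction energy of 9.6 kcal/mol from start to end of the path, the products staying together as an ion pair. The barrier belongs to a single starting conformer.

The geometries come next. The bond orders are of Wiberg's kind, by GFN2-xTB. For the breaking bond the computation yields C9-Br4 at 1.95 Å at the start of the path and C9-Br4 measuring 2.57 Å in the transition structure. The guess of 2.55 Å for C9-Br4 ended up 0.02 Å too short. The saddle point gives this bond C9-Br4 with a bond order of 0.50. The forming bond shows N3-C9 with a bond order of 0.36, and the product has N3-C9 of length 1.52 Å in the path's last minimum. The saddle point itself has N3-C9 of length 2.00 Å at the saddle point. The forecast of 2.07 Å for N3-C9 turned out 0.07 Å too long. The potential imitates ωB97M-V in def2-TZVPD. The uphill reaction energy belongs to the gas phase. A polar solvent stabilises the ammonium and bromide ions, and there such a ring closure runs downhill.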